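Which groups sit on the atoms that react? The reaction as drawn is `c1coc([C:8](CCC/[CH:4]=[CH:3]/[CH:5]=[CH2:2])=[CH2:7])c1>>c1coc([C@@:8]23CCC[C@@H:4]2[CH:3]=[CH:5][CH2:2][CH2:7]3)c1`. C8 is an alkene carbon with three substituents: the methylene end C7 as its double-bond partner, a furan ring attached through the ring carbon next to oxygen, and a chain of three methylene groups. That chain links C8 to C4. C4 bears one hydrogen and is doubly bonded to C3. C3 is singly bonded to C5, and C5 is doubly bonded to the terminal methylene carbon C2.

What do these atoms make up? One molecule holds both partners of a ring-forming addition. The diene stretches from C4 through C3 and C5 to C2, with the chain on its C4 end and nothing but hydrogen on its other atoms. The alkene is C7-C8, with both of its substituents on C8 and two hydrogens on C7.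

Which atoms meet? The ends of the diene are C4 and C2, and the alkene presents C8 and C7. The drawn product joins C4 to C8 and C2 to C7, so two bonds form in this one step.

What does the product contain? C2, C5, C3, C4, C8 and C7 make up a ring of six atoms, with a single double bond, between C3 and C5. C4, C8 and the three methylene groups of the chain make up a ring of five atoms. The two rings share C4-C8. C8 now carries four carbon neighbours, one of them in the furan ring, whose own bonds are drawn alike on both sides. The transition state of this step has the cis shape.

How high is the barrier to this ring closure?

Energies are electronic, at B3LYP-D3(BJ)/def2-SVP; the barrier is counted from the minimum at the reactant end of the path; each number in a solvent rests on single points at the gas-phase geometries and is set against the gas phase; 0.5 kcal/mol or less counts as about the same. The calculation gives a barrier of 19.6 kcal/mol in the gas phase for this closure. Acetonitrile raises the barrier by 0.8 kcal/mol in the conductor-like model and raises it by 0.6 kcal/mol in SMD. Toluene raises the barrier by 0.4 kcal/mol in the conductor-like model and leaves it unchanged to the tenth of a kcal/mol in SMD: both count as about the same as in the gas phase. Between the two solvents in the conductor-like model the barrier differs by 0.4 kcal/mol, which counts as about the same.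

Where does the change in the bonds sit? By charge is meant the IAO charge. The labelled atoms are C2, C3, C4 and C5 of the diene and C7 and C8 of the alkene: C2-C7 and C4-C8 form at them, C3-C5 rises to a double bond, and C2-C5, C3-C4 and C7-C8 each drop to a single bond. At the transition state the labelled atoms bear about as much charge, signs aside, as at the reactant end of the path. Take 100 steps computed alike whose labelled atoms bear about as much charge, signs aside, at the transition state: acetonitrile in the conductor-like model lowers the barrier in 46 of them, leaves it about the same in 36 and raises it in 18; this step is among the 18 with the higher barrier; in SMD acetonitrile raises this step's barrier.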